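`c1coc([C:3]#[CH:9])c1.C[S:2][OH:8]`

Which of the bonds C9-H8, C3-S2 and O8-H8 have to be made and which broken in `c1coc([C:3]#[CH:9])c1.C[S:2][OH:8]>>C[S@@:2]([C:3](c1ccco1)=[CH2:9])=[O:8]`?

As drawn, from left to right, this step is a syn addition of a sulfenic acid to an alkyne over five centres, giving the vinyl sulfoxide.

C9-H8 and C3-S2 are the two bonds to be made, and O8-H8 is the one to be broken. Two molecules stand on the left. One is an alkyne, `[CH:9]#[C:3]c1ccco1`, a furan ring with an ethynyl group on the ring carbon next to the ring oxygen. In it, C3 is the alkyne carbon joined to the ring, and C9 is the terminal alkyne carbon, which bears one hydrogen. The other is the sulfenic acid `C[S:2][OH:8]`, with a methyl group on the sulfur S2, and with H8 on O8, the oxygen joined to S2. One molecule stands on the right, the vinyl sulfoxide `[CH2:9]=[C:3](c1ccco1)[S@:2](C)=[O:8]`. Its alkene carbon C3 carries both the furan ring and S2. Its other alkene carbon, C9, is a methylene end, with H8 as its second hydrogen. Each of the two alkyne carbons thus takes up one new bond. C9-C3 is a triple bond on the left and a double bond on the right. The link between sulfur and oxygen is drawn single on the left and double on the right. S2 is a stereocentre in the product, drawn in one configuration.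

The class is one in which two molecules become one; the level is B3LYP-D3(BJ)/def2-SVP in the gas phase, for geometries and harmonic frequencies too; a reaction energy here is the product side's energy less the reactant side's, taken between the separate, relaxed molecules of the two sides; 298.15 K, every species an ideal gas at 1 atm. A correction of +15.2 kcal/mol leads from this step's reaction energy of -28.3 kcal/mol in electronic energy to -13.1 kcal/mol in free energy. Two molecules end as one, so free motion has turned into vibration: the entropy term alone comes to +13.2 kcal/mol; zero-point energy and thermal enthalpy make up the other +2.0 kcal/mol of the correction. Over all 22,021 computed steps in which two molecules become one, whatever their class, none larger than 28 non-hydrogen atoms, the median of the corrections is +18.1 kcal/mol and four in five fall between +16.1 kcal/mol and +19.7 kcal/mol; for a step whose class is not counted, that gives: electronic reaction energy plus 18.1 kcal/mol, margin 2.0 kcal/mol. The margin is too narrow for some kinds of joining, though, whose correction is only about 15 kcal/mol. In this one class 289 steps are counted: median correction +15.2 kcal/mol, four fifths of them between +14.0 kcal/mol and +16.5 kcal/mol; this step's own correction lies inside that range. The finer rule puts the reaction energy in free energy of a further step of the class at its electronic reaction energy plus 15.2 kcal/mol, margin 1.3 kcal/mol (how far that range reaches from its median); it is the correction's spread that the margin measures: how accurate the reaction energy is at this level is another matter. For this step the count of molecules alone leads to -10.2 kcal/mol, the calculation to -13.1 kcal/mol: a gap of 2.9 kcal/mol, outside the count's margin of 2.0 kcal/mol. The class's rule on this step: -28.3 kcal/mol plus 15.2 kcal/mol gives -13.1 kcal/mol, which is the computed value to the tenth; the nearer estimate is the class's.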